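`N/[N:2]=[CH:4]\N.C=[CH:9][NH:5]N`

Four atoms, C4, N2, C9 and N5, make up the ring at the saddle point in which the bonds of this step change: `N/[N:2]=[CH:4]\N.C=[CH:9][NH:5]N>>C=[CH:9][N:2](N)[CH:4](N)[NH:5]N`. The steps classed with this one are steps that start from two molecules, taken from a public data set and computed anew; they share one pattern of bonds with it: two carbon-nitrogen bonds form, a carbon-nitrogen bond breaks and a carbon-nitrogen double bond becomes a single bond. For the class it counts which bonds change and which of them share an atom, nothing else in the molecules; no member has more than 10 non-hydrogen atoms. The molecule `N/[N:2]=[CH:4]\N` has its double bond between C4 and N2. C4 bears a hydrogen and an amino group, and N2 bears an amino group alone. The partner `C=[CH:9][NH:5]N` is vinylhydrazine: C9 is the inner carbon of a vinyl group, with a hydrogen and a methylene end, and it is bonded to N5, which bears a hydrogen and an amino group. Neither molecule carries a formal charge as drawn, and neither contains a ring. Between them, N5-C9 breaks, N5-C4 forms, C9-N2 forms and C4-N2 drops to a single bond. What is new in `C=[CH:9][N:2](N)[CH:4](N)[NH:5]N` is the vinyl group on N2 and the bond from C4 to N5. N2 now bears C4, C9 and its amino group; C4 bears N2, N5, its amino group and its hydrogen; N5 bears C4, its amino group and its hydrogen; and C9 bears N2 in place of N5. B3LYP-D3(BJ)/def2-SVP, gas phase, for energies, geometries and harmonic frequencies alike; in this class two molecules meet at the saddle point, and both barriers count from the separated molecules. At absolute zero the vibrations still hold energy, the zero-point energy; its change up to the saddle point corrects the electronic barrier. +1.6 kcal/mol: that is the correction of this step, whose barrier is 49.5 kcal/mol in electronic energy and 51.1 kcal/mol with zero-point energy. +1.2 kcal/mol is the median correction over 102 of the class's steps, and +0.1 kcal/mol to +1.9 kcal/mol holds four in five of them; the step told here lies inside that range. An estimate for a further step of the class: its electronic barrier and 1.2 kcal/mol on top, give or take 1.1 kcal/mol; at least four counted steps in five bear that out. For this step the sum is 50.7 kcal/mol, the computed barrier 51.1 kcal/mol: a gap of 0.4 kcal/mol, inside the margin.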